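In `C/[N:9]=[CH:5]/[C:3](F)=[N+:7]=[N-:8]>>C[n:9]1[cH:5][c:3](F)[n:7][n:8]1`, a methyl group sits on N9, a hydrogen on C5 and a fluorine on C3, and the imine nitrogen N9 is joined through C5 to the diazo carbon C3. The step drawn here, read from left to right, is a ring closure of an alpha-diazoimine to a 1,2,3-triazole. The reactant is an open chain: N9 and C5 share a double bond, C5 and C3 a single bond, and the diazo group runs from C3 through N7 to N8, with a formal positive charge on N7 and a formal negative charge on N8. The one bond that forms is N9-N8, between the imine nitrogen and the terminal diazo nitrogen. It closes a neutral five-membered ring of N9, C5, C3, N7 and N8. In a localised drawing of that ring, N9-C5 and C3-N7 drop to single bonds and C5-C3 rises to a double bond, and N9 now bears the methyl group, C5 and N8. Both barriers are electronic energies in the gas phase, counted from the reactant at its lowest located minimum, on geometries from B3LYP-D3(BJ)/def2-SVP. +1.4 kcal/mol: by so much this step's barrier moves from B3LYP-D3(BJ)/def2-SVP, 6.0 kcal/mol, to B3LYP-D3(BJ)/def2-TZVP, 7.4 kcal/mol. Its class, 80 steps computed alike, has a median of +1.0 kcal/mol for that change, with eight of ten from +0.5 kcal/mol to +1.3 kcal/mol: this step lies over the upper end of that span. What carries over to a next step computed alike is the barrier at B3LYP-D3(BJ)/def2-SVP plus the class's median, with an allowance of 0.5 kcal/mol, as an estimate of the barrier at B3LYP-D3(BJ)/def2-TZVP: in the class itself that held for eight of ten or more of the steps. Left as it stands, this step's 6.0 kcal/mol at B3LYP-D3(BJ)/def2-SVP lies 1.4 kcal/mol from its barrier at B3LYP-D3(BJ)/def2-TZVP; the class's median added gives a sum of 7.0 kcal/mol, 0.4 kcal/mol away: within the allowance; the allowance is the longer of the span's two sides from the median, so a step beyond the end nearer the median can still lie within the allowance. This step is one of the 80 steps counted.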